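Look at the two reactants with me, `[H]/N=[CH:4]/C` and `CC1CC1[NH2:6]`, and ask what a forecaster who had only these drawings thought first. The forecaster reasoned that the exchange would run through a closed four-membered arrangement of C4, H4, H6 and N6. It reasoned that the orbitals there would be forced to overlap poorly in a nearly square arrangement. From that the forecaster expected a costly exchange, of the kind it associated with uncatalysed exchange between two sigma bonds.

Did it see any relief? The forecaster thought that the lone pair on N6 could begin to donate toward C4 while the imine double bond polarised and accepted, so that the cost would be softened somewhat. The methyl group on C4 and the methylcyclopropyl group on N6 were expected to matter little for the barrier.

What about the balance between the two sides? The forecaster judged that the two bonds to hydrogen that are given up would be about repaid by the two new bonds, and it expected the reaction to be roughly thermoneutral. From that balance the forecaster inferred that the transition state would be central. It pictured C4-H4 as substantially stretched there, and it expected H6-H4 to be well formed but longer than in dihydrogen.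

Before any number, read the drawings yourself. In the reactants C4 carries H4, a methyl group and the double bond to the imine nitrogen, and N6 carries H6 and sits on a three-membered carbon ring that also bears a methyl group. In the products, `[H]/N=[C:4](/C)[NH:6]C1CC1C` and `[H][H]`, the pairings have changed. N6-C4 forms and H6-H4 forms. C4-H4 breaks and N6-H6 breaks. At the saddle point the reacting atoms make a ring of four atoms.

The RGD1 data set reports no path followed from this saddle point at a DFT level; it assigned the saddle point to this reaction with a trained classifier. The saddle point and the energies are the set's: electronic energies at B3LYP-D3/TZVP in the gas phase, each side as the set optimised it, each molecule on its own. Ours, at B3LYP-D3(BJ)/def2-SVP on the set's geometries, are the bond orders (Wiberg, IAO basis) and the IAO charges.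

Now to the geometry, and you may take the hydrogen pair to begin with. The optimised saddle point has H6-H4 measuring 1.31 Å at the transition state. On that distance, the forecast of 1.02 Å for H6-H4 was 0.29 Å too short. What of the carbon that gives up its hydrogen? There the structure shows C4-H4 measuring 1.79 Å. The forecast of 1.48 Å for C4-H4 was 0.31 Å too short. The other two sides of the ring complete the picture, with N6-C4 measuring 1.58 Å and N6-H6 measuring 1.13 Å.

Lengths are one view; how do the bond orders divide the change? Around C4 you find that N6-C4 has made 69% of its change in bond order, and C4-H4 has made 69% of its change in bond order. For the two bonds that involve H6, N6-H6 has made 35% of its change in bond order, and H6-H4 has made 24% of its change in bond order. Setting the pairs against each other, at the transition state, H6-H4 is less advanced than N6-C4, and at the transition state, C4-H4 is further along than N6-H6. Put all four on one scale: on average the four forming and breaking bonds stand at 49% of their change in bond order at the transition state. As to where the saddle point sits between the two sides, the blind forecast that the transition state would be central holds: the saddle point is central.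

Then the energies. How do the two sides compare? The calculation returns a -0.4 kcal/mol reaction energy. For the back reaction there is a reverse barrier above the separate products that comes to 72.2 kcal/mol. And how high is the forward climb? The saddle point stands at a barrier of 71.8 kcal/mol above the separate reactants. Against that figure, the blind forecast of 76.0 kcal/mol for the barrier was 4.2 kcal/mol too high.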